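`CCC[c:6]1[n:1][s:9][c:2](=O)[o:5]1`

The reactant has a five-membered ring. The propyl chain sits on C6, and C6 is bonded to N1 and to O5. C2 bears a carbonyl oxygen outside the ring and is bonded to O5 and to S9. S9 closes the ring through its bond to N1. O5 therefore links the carbon with the chain to the carbonyl carbon on one side, and N1 and S9 link the same two carbons on the other.

The step is drawn as `CCC[c:6]1[n:1][s:9][c:2](=O)[o:5]1>>CCC[C:6]#[N+:1][S-:9].O=[C:2]=[O:5]`.

The step drawn here, read from left to right, is a loss of carbon dioxide from a 1,3,4-oxathiazol-2-one to a nitrile sulfide.

As drawn, two bonds break, C6-O5 and S9-C2, and the ring opens. On the right, C2 keeps O5 and its carbonyl oxygen, with both bonds drawn double. C6, N1 and S9 stay joined as a chain, with the propyl group on C6 and C6-N1 drawn as a triple bond. N1 carries a positive formal charge and S9 a negative one.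

How high does the saddle point lie between these two ends? Is that height one number or several? Where does the step end relative to its start?

As a convention for all that comes, the level is ωB97M-V/def2-TZVP//B3LYP-D3(BJ)/def2-SVP in the gas phase and the energies are given in electronic energy, unless something else is named; a barrier is counted from the reactant at its lowest located minimum. For the height of the saddle point, the calculation finds a 38.7 kcal/mol barrier in electronic energy above the reactant at its lowest located minimum at ωB97M-V/def2-TZVP//B3LYP-D3(BJ)/def2-SVP in the gas phase.

What number belongs to the same saddle point once zero-point energy is counted? It carries a 36.6 kcal/mol barrier in electronic energy with zero-point energy above the reactant at its lowest located minimum at ωB97M-V/def2-TZVP//B3LYP-D3(BJ)/def2-SVP in the gas phase.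

And in enthalpy? Here the step has a 37.1 kcal/mol barrier in enthalpy above the reactant at its lowest located minimum at ωB97M-V/def2-TZVP//B3LYP-D3(BJ)/def2-SVP in the gas phase.

Free energy comes next, with all modes treated as harmonic. The step then shows a 35.7 kcal/mol barrier in free energy (harmonic, 1 atm) above the reactant at its lowest located minimum at ωB97M-V/def2-TZVP//B3LYP-D3(BJ)/def2-SVP in the gas phase.

What do the low modes do to that figure? Treated after Grimme, they leave a 35.9 kcal/mol barrier in free energy (low modes after Grimme, 1 atm) above the reactant at its lowest located minimum at ωB97M-V/def2-TZVP//B3LYP-D3(BJ)/def2-SVP in the gas phase.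

The standard state is still open. The standard state of a free energy for dissolved species is the reference condition in which each species is present at a fixed concentration.

On that footing, the harmonic treatment has a 35.7 kcal/mol barrier in free energy (harmonic, 1 M) above the reactant at its lowest located minimum at ωB97M-V/def2-TZVP//B3LYP-D3(BJ)/def2-SVP in the gas phase. The treatment after Grimme has a 35.9 kcal/mol barrier in free energy (low modes after Grimme, 1 M) above the reactant at its lowest located minimum at ωB97M-V/def2-TZVP//B3LYP-D3(BJ)/def2-SVP in the gas phase.

Where, then, does the step lead?

The geometry calculation reaches a reaction energy of 8.9 kcal/mol in electronic energy between the minima at the two ends of the path at B3LYP-D3(BJ)/def2-SVP in the gas phase.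

The step ends with a reaction energy of 16.6 kcal/mol in electronic energy between the minima at the two ends of the path at ωB97M-V/def2-TZVP//B3LYP-D3(BJ)/def2-SVP in the gas phase.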